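At the saddle point of this step, which atom has the firmer hold on the three-carbon chain, the sulfur or the oxygen? Let us write the step out: `CN(C)[C:7](=[S:6])[O:2][CH2:9]/[CH:5]=[CH:3]/c1ccco1>>CN(C)[C:7]([S:6][C@H:3](c1ccco1)[CH:5]=[CH2:9])=[O:2]`. As drawn, from left to right, this step is a [3,3] rearrangement of an O-allylic thiono compound to the S-allylic thiolo compound, drawn as one step.

We read the left side of the drawing. C7 carries a dimethylamino group, a double bond to S6 and a single bond to O2. O2 is tied to the methylene carbon C9, C9 is tied to C5, and C5 is double-bonded to C3, which bears the furan ring. On the right, S6 is bonded to C3, C3 still bears the furan ring, and C5 and C9 make up a vinyl group on C3. So one bond forms, S6-C3, and one breaks, O2-C9. The drawing also moves the double bonds: C7-O2 rises to a double bond, S6-C7 drops to a single bond, C9-C5 rises to a double bond, and C5-C3 drops to a single bond.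

The drawing leaves the timing open. Does S6 reach C3 while O2 is still firmly attached to C9, or does O2 let go of C9 first?

At the saddle point, the six atoms S6, C7, O2, C9, C5 and C3 form a ring, laid out roughly as in the chair form of cyclohexane. The optimised structure has 2.71 Å for S6-C3 and 1.96 Å for O2-C9 at the transition state. Our yardsticks are O2-C9 at 1.44 Å at the reactant end of the path and S6-C3 at 1.87 Å at the product end of the path.

By bond order is meant the Wiberg bond order in the IAO basis, by charge the IAO charge, at B3LYP-D3(BJ)/def2-SVP. Sulfur holds C3 with an S6-C3 bond order of 0.23 at the transition state, and oxygen holds C9 with an O2-C9 bond order of 0.37. How far has each bond come on its way? S6-C3 has made 25% of its change in bond order, and O2-C9 has made 59% of its change in bond order. Along the path S6-C3 lags behind O2-C9. Around C7 we find a C7-O2 bond order of 1.36 at the transition state and an S6-C7 bond order of 1.27. Along the chain we find a C9-C5 bond order of 1.42 and a C5-C3 bond order of 1.45.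

Does O2 take on charge as it lets go of C9? The calculation has -0.33 e on O2 at the reactant end of the path and -0.45 e on O2 at the transition state. The sulfur carries -0.31 e on S6 at the reactant end of the path and -0.28 e on S6 at the transition state.

Where on the path does this structure lie? The saddle point is central. Along the path the bonds change in one stage, with a synchronicity of 0.59 at the transition state.

How high is the climb to this structure? Here the level is ωB97M-V/def2-TZVP//B3LYP-D3(BJ)/def2-SVP in the gas phase, energies are told in electronic energy and a barrier is measured from the minimum at the reactant end of the path, save where something else is named. The calculation gives a barrier that comes to 32.3 kcal/mol above the minimum at the reactant end of the path, in electronic energy at ωB97M-V/def2-TZVP//B3LYP-D3(BJ)/def2-SVP in the gas phase. And where does the step end? It closes with a reaction energy that comes to -8.2 kcal/mol between the minima at the two ends of the path, in electronic energy at ωB97M-V/def2-TZVP//B3LYP-D3(BJ)/def2-SVP in the gas phase.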